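The forecaster could see the structures, the bonds that change, the level, the medium and what was asked; it could see no number of the calculation. The step as drawn is `C[C:1](C)([O:3][C:8](N(c1nc(-n2c3c(cccc3)nc2)nc(NC2(CCCCC2)C#N)n1)C)=[O:2])[CH3:7]>>c1cccc2ncn(c21)-c1nc(nc(n1)N(C)[C:8]([OH:2])=[O:3])NC1(CCCCC1)C#N.[C:1](C)(C)=[CH2:7]`. The reaction is a loss of isobutene from a tert-butyl carbamate.

Read off the drawing, the reactant has C8 carrying O2 and O3, on a nitrogen that also bears the triazine ring. O3 is bonded to C1, and C7 on C1 bears H7. O2-H7 forms, while O3-C1 and C7-H7 break.

What had to be estimated from this? The lengths at the transition state and the height of the barrier. The forecaster pictured a tert-butyl cation tightly paired with a carbamate anion at the transition state. The forecaster reasoned that the tertiary carbon C1 would stabilise positive charge very well. It expected O3-C1 to stretch well beyond a normal bond, close to an ion-pair separation. The forecaster judged that C7-H7 should be only moderately stretched. The forecaster reasoned that the triazine ring would make the carbamate a somewhat better leaving group and O2 slightly less basic; it thought that these effects would largely offset each other. The forecaster argued that charge separation would find no stabilisation in the gas phase.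

What kind of number can test all this? Both geometries and energies stem from OrbMol v2 (a neural network potential). The potential mimics ωB97M-V/def2-TZVPD. A small network taught on related steps at the potential's target DFT level corrected each electronic energy. Numbers mean gas-phase electronic energy, measured from the minimum at the start of the path.

How high is the step? The calculation shows a barrier that comes to 40.7 kcal/mol. The blind forecast of 40.0 kcal/mol for the barrier turned out 0.7 kcal/mol too low. And the two sides of the step? Next comes a 12.3 kcal/mol reaction energy, between the minima at either end, with the products together as one complex. A single initial conformer lies behind the barrier.

An energy alone leaves the geometry open, so the bonds have to be examined one at a time. The Wiberg bond orders come from GFN2-xTB.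

Begin with the bond being broken at C1. Compare O3-C1 at 1.47 Å at the reactant end with O3-C1 at 2.26 Å in the transition state. The guess of 2.40 Å for O3-C1 proved 0.14 Å too long. The optimised saddle point also carries a bond order of 0.16 for O3-C1.

What of the bond that forms? The optimised structures have O2-H7 measuring 1.42 Å in the transition structure and O2-H7 at 0.98 Å in the path's last minimum. Beside these stands a bond order of 0.27 for O2-H7 at the transition state.

And the bonds of the heavy atoms around H7? Here the calculation assigns a bond order of 1.37 for C8-O2, a bond order of 1.52 for C8-O3 and a bond order of 1.37 for C1-C7.

What remains is the bond that gives up H7. Its computed strength appears as a bond order of 0.55 for C7-H7. The optimised structures place C7-H7 at 1.09 Å at the reactant end and C7-H7 at 1.24 Å at the transition state. The forecast of 1.27 Å for C7-H7 came out 0.03 Å too long. Electronic energies hold no zero-point energy, while a hydrogen moves in this step.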